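The bonds to make and to break all stand in the drawn reaction: `C[S:2]c1ccoc1.Clc1ccc([C:7](=[O:1])[O:6][OH:8])cc1>>C[S@:2](c1ccoc1)=[O:8].Clc1ccc([C:7]([OH:1])=[O:6])cc1`. As drawn, from left to right, this step is an oxidation of a sulfide or thiophene at sulfur by a peracid. S2-O8 and H8-O1 have to be made; O8-H8 and O8-O6 have to be broken. The sulfide `C[S:2]c1ccoc1` has S2 joined to a methyl group and to a carbon of a furan ring, a five-membered ring with one oxygen atom. That ring carbon has no bond to the ring oxygen; one ring carbon stands between them. S2 carries no oxygen at the start. The peracid `[O:1]=[C:7]([O:6][OH:8])c1ccc(Cl)cc1` has a benzene ring with a chlorine atom para to the ring carbon that bears C7. C7 holds O1 by a double bond and O6 by a single bond. O6 is joined to O8, and O8 holds H8, giving the chain C7, O6, O8, H8. O8 is the oxygen that ends up on sulfur, and H8 moves from O8 to O1, the carbonyl oxygen of the peracid. The two oxygens on C7 trade roles: O6-C7 rises to a double bond and C7-O1 drops to a single bond. Neither the methyl group, the furan ring, the benzene ring nor the chlorine atom has a bond that changes. The products are `C[S@@:2](=[O:8])c1ccoc1`, in which S2 now bears O8 as well as its two carbon groups and is drawn with one defined configuration, and `[O:6]=[C:7]([OH:1])c1ccc(Cl)cc1`, a carboxylic acid with its hydroxyl group on O1 and O6 as its carbonyl oxygen. Both barriers are electronic energies in the gas phase, counted from the separated molecules, on geometries from B3LYP-D3(BJ)/def2-SVP. +10.3 kcal/mol: by so much this step's barrier moves from B3LYP-D3(BJ)/def2-SVP, 3.5 kcal/mol, to ωB97M-V/def2-TZVP, 13.8 kcal/mol. Among the 68 steps of its class computed alike the median move is +10.6 kcal/mol; between +9.8 kcal/mol and +12.3 kcal/mol lie eight of ten: this step lies inside that span. Add the class's median to a barrier at B3LYP-D3(BJ)/def2-SVP: in eight of ten or more of these steps the sum lay within 1.7 kcal/mol of the barrier at ωB97M-V/def2-TZVP; on a next step of the class allow for as much. For this step too the sum came within the allowance: 14.1 kcal/mol, 0.3 kcal/mol from its barrier at ωB97M-V/def2-TZVP; taken as it is, the barrier at B3LYP-D3(BJ)/def2-SVP misses that at ωB97M-V/def2-TZVP by 10.3 kcal/mol; this step is one of the 68 steps counted.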